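The phenoxy member: `c1ccc(O[C@@H:2]([CH2:7][CH:5]=[CH2:3])[CH:6]=[CH2:8])cc1>>c1ccc(O/[CH:2]=[CH:6]\[CH2:8][CH2:3][CH:5]=[CH2:7])cc1`

The 2-furyl member: `c1coc([C@@H:2]([CH2:7][CH:5]=[CH2:3])[CH:6]=[CH2:8])c1>>c1coc(/[CH:2]=[CH:6]\[CH2:8][CH2:3][CH:5]=[CH2:7])c1`

Taken from left to right as drawn, the one reaction is a Cope rearrangement and so is the other.

Same in both: a chain of six carbons, reading C3, C5, C7, C2, C6, C8 on the left-hand side, with a double bond at each end of the chain, C3-C5 and C6-C8. The left-hand side of the phenoxy member is that chain with a phenoxy group on C2; the left-hand side of the 2-furyl member is that chain with a 2-furyl group on C2. On the right-hand side, each member is again one open-chain molecule, now reading C7, C5, C3, C8, C6, C2. New on the right is the single bond C3-C8, and the C7-C2 bond is gone. C5-C7 rises to a double bond, and so does C2-C6. C3-C5 drops to a single bond, and so does C6-C8. The one change between the members is the group on C2, and C2 is an atom whose bonds change. In the phenoxy member, an oxygen links C2 to a six-membered carbon ring. In the 2-furyl member, C2 is bonded directly to a carbon of a five-membered ring, and that carbon is next to the ring oxygen. On the right-hand side, each group is still on C2, now at one end of the C2-C6 double bond.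

A reaction energy is, for both members, the difference between the reactant and the product, each at its lowest located minimum, left-hand side subtracted from right-hand side; only the level changes; the reaction energies stay electronic and in the gas phase; the structures of reactants and products were optimised once, at B3LYP-D3(BJ)/def2-SVP, and both levels use them; two reaction energies within 1.0 kcal/mol of each other are too close to call; otherwise the more negative one is named as the lower.

The phenoxy member's reaction energy at M06-2X/def2-TZVP amounts to -2.6 kcal/mol, the 2-furyl member's to -3.9 kcal/mol: the 2-furyl member is lower in reaction energy by 1.3 kcal/mol.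

For the reaction energy at ωB97M-V/def2-TZVP the calculation returns -2.2 kcal/mol for the phenoxy member and -2.8 kcal/mol for the 2-furyl member; neither is named as the lower, since 0.6 kcal/mol is too close to call.

Subtracting the phenoxy member's reaction energy from the 2-furyl member's gives the energy of a formal exchange: the 2-furyl member's reaction forwards, the phenoxy member's backwards.

The shifts from M06-2X/def2-TZVP to ωB97M-V/def2-TZVP are +0.4 kcal/mol (the phenoxy member) and +1.1 kcal/mol (the 2-furyl member); with its sign, the difference is -1.3 kcal/mol before and -0.6 kcal/mol after the change, 0.7 kcal/mol apart.

For this class the count runs over 247 pairs, which draw on 191 reactions: this change of level shifts a reaction energy by 0.4 kcal/mol and the difference within a pair by 0.4 kcal/mol, median sizes; in eight pairs out of ten the difference changes by at most 0.7 kcal/mol; for the 178 pairs that can be ranked at M06-2X/def2-TZVP, the ranking at ωB97M-V/def2-TZVP is the same in 159, reversed in none and too close to call in 19; this pair is part of that count.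

Looking ahead to the next pair of this class, take the difference as it stands at M06-2X/def2-TZVP and use that value at ωB97M-V/def2-TZVP: eight pairs out of ten stay within 0.7 kcal/mol; of the 178 ranked pairs the ranking survives in 159; here the difference is no steadier than a single reaction energy, whose median shift is 0.4 kcal/mol against 0.4 kcal/mol; the accuracy of either level is not what these counts test.

In this pair the difference changes by 0.7 kcal/mol, within the rule's 0.7 kcal/mol; the 2-furyl member lies lower at M06-2X/def2-TZVP, while at ωB97M-V/def2-TZVP no lower member can be named.

How often such an estimate holds was counted on some computed cases of the class; for further cases it may hold less often.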